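In `C1C(CCC1)/[CH:3]=[C:6](/[O:2][CH2:7][CH:1]=[CH2:8])c1nn(-c2ccc(Cl)cc2)c(-c2ccc(cc2)S(N)(=O)=O)c1>>[CH2:7]=[CH:1][CH2:8][C@H:3]([C:6](c1cc(-c2ccc(cc2)S(=O)(N)=O)n(n1)-c1ccc(Cl)cc1)=[O:2])C1CCCC1`, C6 carries the pyrazole ring, O2 and, through a double bond, C3. C3 bears the cyclopentyl group and one hydrogen. O2 links C6 to the methylene carbon C7, C7 is joined to C1, and C1 is doubly bonded to the terminal methylene carbon C8. The reaction is the Claisen rearrangement of an allyl enol ether.

Two bonds are at stake as drawn: C8-C3 forms, and C7-O2 breaks. The drawn structures also shift the double bonds: O2-C6 rises to a double bond and C6-C3 turns into a single bond, giving the ketone of the product, while C1-C7 becomes a double bond and C8-C1 becomes a single bond, leaving a terminal alkene. In the product C3 carries four different groups: hydrogen, the cyclopentyl group, the ketone carbon C6 and the allyl chain through C8.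

The new bond thus joins the terminal carbon of the allyl unit to a carbon that bears the cyclopentyl group, and that carbon stands next to the one bearing the pyrazole ring. How long are C8-C3 and C7-O2 at the saddle? The saddle point has C8-C3 measuring 2.17 Å and C7-O2 at 1.84 Å at the transition state. How long are the same two bonds in the minima on either side? Beside the values above stand C7-O2 at 1.43 Å at the reactant end and C8-C3 at 1.53 Å in the path's last minimum.

Lengths alone leave the shifting double bonds unaddressed. Throughout, bond orders are Wiberg's, by GFN2-xTB. What bond orders do the two bonds carry at the saddle point, and what of the bonds around them? The saddle point shows C8-C3 with a bond order of 0.35 at the transition state and C7-O2 with a bond order of 0.51. On the oxygen side of the chain, the optimised structure at the transition state has O2-C6 with a bond order of 1.31 and C6-C3 with a bond order of 1.41. On the allyl side, the same structure has C1-C7 with a bond order of 1.34 and C8-C1 with a bond order of 1.54.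

How high does the barrier lie, and what is the energy balance of the step? On energies, the scale is gas-phase electronic energy, from the minimum at the start of the path, where nothing else is named. Both energies and geometries were taken from OrbMol v2, a neural network potential. The computation returns a barrier that comes to 27.0 kcal/mol. The balance of the step is a -22.1 kcal/mol reaction energy from the first minimum to the last. The barrier comes from a single initial conformer. The potential stands in for ωB97M-V with def2-TZVPD. The energy of the saddle point was lowered by three tenths of a kcal/mol, a shift fitted to DFT on similar steps.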